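In `O=[C:8](C/[CH:3]=[CH:2]\O)[NH2:5]>>O=[C:8]1C[C@@H:3]1[C@H:2](O)[NH2:5]`, oxygen sits at both ends of the reacting chain: a carbonyl oxygen on C8 and a hydroxyl group on C2. What changes in this step is this: a carbon-carbon bond forms, a carbon-nitrogen bond forms, a carbon-nitrogen bond breaks and a carbon-carbon double bond becomes a single bond; the class of this step holds steps that start from one molecule, taken from two public data sets and computed anew, that share one pattern of such changes with it. The sorting looks at the changing bonds and at which of them share an atom, at nothing beyond in the molecule; the members hold up to 10 non-hydrogen atoms. The reactant `[NH2:5][C:8](=O)C/[CH:3]=[CH:2]\O` is a primary amide: C8 is the carbonyl carbon, bonded to the amino nitrogen N5 and to a methylene carbon. That methylene carbon joins C8 to C3. C3 and C2 are the two carbons of the enol double bond, each bearing one hydrogen, and the double bond is drawn with the hydroxyl group and the methylene carbon cis to each other. C8-N5 breaks, N5-C2 forms and C8-C3 forms, and C2-C3 drops to a single bond. At the saddle point the four atoms C8, C3, C2 and N5 make up a ring of reacting atoms. The product `[NH2:5][C@@H:2](O)[C@H:3]1C[C:8]1=O` is a cyclopropanone, and its new three-membered ring holds C8, C3 and the methylene carbon. C8 now bears two ring carbons beside its carbonyl oxygen, C3 bears one hydrogen and the side carbon C2, and C2 bears the hydroxyl group, the amino group and one hydrogen. Barriers from the minimum at the reactant end of the path, in electronic energy, in the gas phase, on geometries optimised at B3LYP-D3(BJ)/def2-SVP. This step's barrier reads 72.4 kcal/mol at B3LYP-D3(BJ)/def2-SVP and 71.9 kcal/mol at ωB97M-V/def2-TZVP, a move by -0.5 kcal/mol. Among the 182 steps of its class computed alike the median move is -1.7 kcal/mol; between -3.8 kcal/mol and +2.4 kcal/mol lie eight of ten: this step lies inside that span. The class's median move, -1.7 kcal/mol, is smaller than the allowance, so it is the allowance that counts; for a next step of this class computed alike, add the class's median to its barrier at B3LYP-D3(BJ)/def2-SVP and allow 4.1 kcal/mol either way for the barrier at ωB97M-V/def2-TZVP: eight of ten or more of the counted steps lay inside. Taken as it is, this step's barrier at B3LYP-D3(BJ)/def2-SVP misses the one at ωB97M-V/def2-TZVP by 0.5 kcal/mol; adding the median gives 70.7 kcal/mol and leaves 1.2 kcal/mol: within the allowance; here the barrier at B3LYP-D3(BJ)/def2-SVP taken as it is lies nearer than the sum. This step is one of the 182 steps counted.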